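`[CH2:2]=[N+:8]=[N-:1].C/[CH:6]=[CH:5]/C`

Start with the ring in which the bonds change: five reacting atoms, with C2, N8 and N1 coming from `[CH2:2]=[N+:8]=[N-:1]` and C6 and C5 from the alkene. Two bonds form, C2-C6 and N1-C5. C2-N8 drops to a single bond, and C6-C5 drops to a single bond as well. You can read all of that off the labelled reaction, `[CH2:2]=[N+:8]=[N-:1].C/[CH:6]=[CH:5]/C>>C[C@H:6]1[CH2:2][N:8]=[N:1][C@@H:5]1C`.

Now make one change to the alkene. In the methyl member the partner is `C/[CH:6]=[CH:5]/C`, and in the methoxy member it is `C/[CH:5]=[CH:6]/OC`. Which atom carries the change? C6, where a methyl group gives way to a methoxy group, while C5 keeps its methyl group in both members. Where does C6 stand relative to the reacting atoms? It is one of them: it gains the new bond to C2.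

That leaves you with three open questions. How high is the barrier in each member? How does the new bond at C6 look at the transition state? And what charges sit on the two alkene carbons, C6 and C5?

Take the barrier first. What follows is electronic energy at ωB97M-V/def2-TZVP on geometries from B3LYP-D3(BJ)/def2-SVP in the gas phase wherever nothing else is named, with each barrier counted from the separated molecules. In the calculation, going from the methyl member to the methoxy member raises the barrier in electronic energy above the separated molecules at ωB97M-V/def2-TZVP//B3LYP-D3(BJ)/def2-SVP in the gas phase by 2.9 kcal/mol, from 19.0 kcal/mol to 21.9 kcal/mol.

What do the two transition states look like? For these structures you need one convention: bond orders are Wiberg bond orders in the IAO basis and charges are IAO charges, at B3LYP-D3(BJ)/def2-SVP. Where on the path do they sit? The transition state is early in both members. Which bond do you ask about now? The change sits on C6, and C6 is where C2-C6 forms. At that bond, C2-C6 at the transition state of the methyl member, 2.24 Å, is longer than that bond at the transition state of the methoxy member, 2.20 Å. The other new bond is N1-C5, and it ends on C5, the carbon that carries a methyl group in both members. How does it compare, and what about the end atoms C2 and N1? The two members are about the same in the N1-C5 distance, the charge on C2 and the charge on N1, all at the transition state.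

Where does each step end? Each product holds a five-membered ring, `C[C@H]1CN=N[C@@H]1C` for the methyl member and `CO[C@@H]1CN=N[C@H]1C` for the methoxy member. At that end of the path, the reaction energy in electronic energy between the separate, relaxed molecules of the two sides at ωB97M-V/def2-TZVP//B3LYP-D3(BJ)/def2-SVP in the gas phase for the methyl member, -38.8 kcal/mol, is lower than that for the methoxy member, -36.6 kcal/mol. In the calculation you can also look at the barriers at the level used for the geometries, where the barrier in electronic energy above the separated molecules at B3LYP-D3(BJ)/def2-SVP in the gas phase for the methoxy member, 18.2 kcal/mol, is higher than that for the methyl member, 15.4 kcal/mol.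

One question from your list is still open, the charges on the two alkene carbons. Begin with C6, the atom that bears the changed group: the charge on C6 at the transition state of the methoxy member, 0.05 e, is more positive than that at the transition state of the methyl member, -0.14 e. Then comes C5, its partner in the drawn double bond: the charge on C5 at the transition state of the methyl member, -0.15 e, is more positive than that at the transition state of the methoxy member, -0.21 e. Does the charge on C5 go along with the barrier in this pair?

In this pair the lower barrier in electronic energy above the separated molecules at ωB97M-V/def2-TZVP//B3LYP-D3(BJ)/def2-SVP in the gas phase goes with the less negative charge on C5 at the transition state.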